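The diene `[CH2:2]=[CH:3]/[CH:4]=[CH:7]/OC` carries a methoxy group on C7, while its other terminus, C2, is an unsubstituted methylene end. In `CN1C(=O)[CH:5]=[CH:1]C1=O` the double bond C5-C1 sits inside a five-membered ring, and each of its two carbons is joined to a carbonyl group of the imide. The bonds C2-C5 and C7-C1 form, so a new six-membered ring closes onto the imide ring, giving `CO[C@@H]1C=CC[C@H]2C(=O)N(C)C(=O)[C@@H]12`. The path considered is the exo one, with six reacting atoms in the ring of the transition state.

How high would one place the barrier from the structures alone? The forecaster reasoned that the methoxy group raises the filled frontier orbital of the diene. It reasoned that the two carbonyl groups bring the empty orbital of the imide partner down. This pairing was expected to make the climb easy, and the exo approach was expected to add something to it.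

What should the reaction release? The forecaster argued that two pi bonds are exchanged for two sigma bonds in a new ring, and it expected a clear release of energy.

A convention is needed before any value: barriers are counted from the separated molecules; unless something else is named they are given in electronic energy, in the gas phase, at ωB97M-V/def2-TZVP//B3LYP-D3(BJ)/def2-SVP. In this convention the saddle point stands at a 14.3 kcal/mol barrier in electronic energy above the separated molecules at ωB97M-V/def2-TZVP//B3LYP-D3(BJ)/def2-SVP in the gas phase. On the barrier, the blind forecast of 15.5 kcal/mol for the barrier in electronic energy above the separated molecules at ωB97M-V/def2-TZVP//B3LYP-D3(BJ)/def2-SVP in the gas phase lies 1.2 kcal/mol over the calculated value and counts as a hit. For the energy of the whole step, the blind forecast of -36.0 kcal/mol for the reaction energy in electronic energy between the separate, relaxed molecules of the two sides at ωB97M-V/def2-TZVP//B3LYP-D3(BJ)/def2-SVP in the gas phase lies 8.5 kcal/mol over the calculated value.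

What does the kind of energy do to this value? As the opening correction, going from electronic energy to electronic energy with zero-point energy at B3LYP-D3(BJ)/def2-SVP in the gas phase raises the barrier, counted from the separated molecules, by 1.3 kcal/mol. As for the thermal terms, going from electronic energy to enthalpy at B3LYP-D3(BJ)/def2-SVP in the gas phase moves the barrier, counted from the separated molecules, by 0.8 kcal/mol, which counts as about the same. The free energy is a different matter: going from electronic energy to free energy (harmonic, 1 atm) at B3LYP-D3(BJ)/def2-SVP in the gas phase raises the barrier, counted from the separated molecules, by 14.3 kcal/mol.

Soft vibrations can be handled in another way. In the treatment after Grimme, the entropy of each vibration is placed between that of a harmonic oscillator and that of a free rotor, closer to the rotor the softer the vibration, while zero-point energy and enthalpy remain harmonic. With that treatment, going from electronic energy to free energy (low modes after Grimme, 1 atm) at B3LYP-D3(BJ)/def2-SVP in the gas phase raises the barrier, counted from the separated molecules, by 15.1 kcal/mol. Changing the standard state as well, the calculation arrives at a 27.5 kcal/mol barrier in free energy (low modes after Grimme, 1 M) above the separated molecules at ωB97M-V/def2-TZVP//B3LYP-D3(BJ)/def2-SVP in the gas phase.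

From where is the count taken? There is a second starting point to consider. For the same saddle point the calculation then yields a 16.4 kcal/mol barrier in electronic energy above the complex of the two partners at ωB97M-V/def2-TZVP//B3LYP-D3(BJ)/def2-SVP in the gas phase.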